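In `COC(OC)[C@H:6](C(C)C)[C:5](=O)[N:3]=[N+:4]=[N-:8]>>COC(OC)[C@H:6](C(C)C)[N:3]=[C:5]=O.[N:4]#[N:8]`, C6-N3 forms. C6-C5 breaks, and N3-N4 breaks. The step drawn here, read from left to right, is a Curtius rearrangement. The molecule on the left is an acyl azide. Its carbonyl carbon C5 carries a double bond to oxygen and is joined on one side to C6 and on the other to N3, the inner end of the three-nitrogen chain N3, N4, N8. As drawn, that chain has a double bond N3-N4 and a double bond N4-N8, with a formal positive charge on N4 and a formal negative charge on N8. C6 is a stereocentre bearing one hydrogen, an isopropyl group and a dimethoxymethyl group, whose carbon holds two methoxy oxygens. Two molecules stand on the right. One is an isocyanate, in which N3 is bonded to C6 and C5 is bonded only to N3 and oxygen. C5-N3 rises to a double bond. The other is dinitrogen, made of N4 and N8 alone, with a triple bond between them. Neither product carries a formal charge. The energies are electronic, in the gas phase; the geometries come from B3LYP-D3(BJ)/def2-SVP and stay the same at both levels; a reaction energy is the difference between the separate, relaxed molecules of the two sides. The reaction energy of this step is -48.4 kcal/mol at B3LYP/def2-SVP, -45.0 kcal/mol at B3LYP-D3(BJ)/def2-SVP: the reaction energy shifts by +3.4 kcal/mol. Within the class, over 224 counted steps, the median shift is +3.2 kcal/mol and eight of ten fall between +2.4 kcal/mol and +3.8 kcal/mol; among those counted, this step lies inside that span. On a further step of the class, its reaction energy at B3LYP/def2-SVP plus 3.2 kcal/mol stands for the one at B3LYP-D3(BJ)/def2-SVP, allowing 0.8 kcal/mol, as far as that span reaches from the median; the margin is on the shift between the two levels alone, not on how accurate either level is. On this step: -48.4 kcal/mol plus 3.2 kcal/mol gives -45.2 kcal/mol; the calculation at B3LYP-D3(BJ)/def2-SVP has -45.0 kcal/mol; 0.2 kcal/mol apart, inside the margin. With the geometries unchanged, a better level, ωB97M-V/def2-TZVP, gives this step a reaction energy of -53.4 kcal/mol.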